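A: Look at the groups around the reacting atoms in `COC(=O)c1ccc(-c2cc[c:4](-[c:7]3[n:6][o:3][c:1](=O)[o:8]3)o2)cc1>>COC(=O)c1ccc(-c2cc[c:4]([N:6]=[C:7]=[O:8])o2)cc1.O=[C:1]=[O:3]`. C4 is a furan carbon next to the ring oxygen, and it carries a five-membered ring through C7. That ring runs C7, N6, O3, C1, O8, with a carbonyl oxygen on C1. The other carbon next to the furan oxygen bears a benzene ring with a methyl ester group.

B: Which bonds have to change?

A: C4-N6 forms, while C4-C7, N6-O3 and C1-O8 break. C7-O8 gains double-bond character, and O3-C1 rises to a double bond.

B: Then C4 trades C7 for N6, and C1 departs with O3 and its carbonyl oxygen?

A: As drawn, yes. N6, C7 and O8 stay on C4 as the isocyanate. As drawn, from left to right, this step is a loss of carbon dioxide from a dioxazolone to an isocyanate (the Lossen type).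

B: How high is the saddle point? And which of the possible numbers do we call the barrier?

A: Take one convention: what follows is electronic energy at ωB97M-V/def2-TZVP on geometries from B3LYP-D3(BJ)/def2-SVP in the gas phase, with each barrier counted from the reactant at its lowest located minimum, wherever nothing else is named. On that basis the calculation finds a 43.6 kcal/mol barrier above the reactant at its lowest located minimum, in electronic energy at ωB97M-V/def2-TZVP//B3LYP-D3(BJ)/def2-SVP in the gas phase.

B: Where does the saddle point stand once zero-point energy comes in?

A: The step then has a 40.7 kcal/mol barrier above the reactant at its lowest located minimum, in electronic energy with zero-point energy at ωB97M-V/def2-TZVP//B3LYP-D3(BJ)/def2-SVP in the gas phase.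

B: And the next kind, enthalpy?

A: Here the step shows a 41.3 kcal/mol barrier above the reactant at its lowest located minimum, in enthalpy at ωB97M-V/def2-TZVP//B3LYP-D3(BJ)/def2-SVP in the gas phase.

B: Now free energy, with every mode treated as harmonic.

A: That treatment gives a 39.8 kcal/mol barrier above the reactant at its lowest located minimum, in free energy (harmonic, 1 atm) at ωB97M-V/def2-TZVP//B3LYP-D3(BJ)/def2-SVP in the gas phase.

B: What happens with the low modes handled apart?

A: The computed value becomes a 40.0 kcal/mol barrier above the reactant at its lowest located minimum, in free energy (low modes after Grimme, 1 atm) at ωB97M-V/def2-TZVP//B3LYP-D3(BJ)/def2-SVP in the gas phase.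

B: What remains is the standard state. What is that for a dissolved species?

A: The standard state of a free energy for a dissolved species is a reference concentration, the amount of substance per volume at which each species is counted.

B: What does the harmonic treatment give on that footing?

A: It gives a 39.8 kcal/mol barrier above the reactant at its lowest located minimum, in free energy (harmonic, 1 M) at ωB97M-V/def2-TZVP//B3LYP-D3(BJ)/def2-SVP in the gas phase.

B: And the treatment of the low modes?

A: There we have a 40.0 kcal/mol barrier above the reactant at its lowest located minimum, in free energy (low modes after Grimme, 1 M) at ωB97M-V/def2-TZVP//B3LYP-D3(BJ)/def2-SVP in the gas phase.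

B: One molecule enters the step, so there are no separated partners. From which other starting point can the count run?

A: The path has its own reactant end, and the count from there gives a 42.9 kcal/mol barrier above the minimum at the reactant end of the path, in electronic energy at ωB97M-V/def2-TZVP//B3LYP-D3(BJ)/def2-SVP in the gas phase.

B: Where does the step lead?

A: The path ends with a reaction energy of -48.2 kcal/mol between the minima at the two ends of the path, in electronic energy at B3LYP-D3(BJ)/def2-SVP in the gas phase.

B: It also has a reaction energy of -43.4 kcal/mol between the minima at the two ends of the path, in electronic energy at ωB97M-V/def2-TZVP//B3LYP-D3(BJ)/def2-SVP in the gas phase.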